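`C[N:1]=[N+:2]=[N-:8].CC(=O)[C:3](C)=[CH2:9]`

Five atoms make up the ring in which the bonds change: N1, N2 and N8 of the azide, C3 and C9 of the alkene. The reaction as drawn is `C[N:1]=[N+:2]=[N-:8].CC(=O)[C:3](C)=[CH2:9]>>CC(=O)[C@@:3]1(C)[N:1](C)[N:2]=[N:8][CH2:9]1`. As drawn, from left to right, this step is a 1,3-dipolar cycloaddition of an azide to an alkene.

Read the drawing slowly, and trust only what it shows. In the azide, N1 carries a methyl group, N2 stands in the middle with a formal positive charge, and N8 is the terminal atom with a formal negative charge. In the alkene, C9 is the methylene end of the double bond, and C3 carries a methyl group and an acetyl group. Two bonds must form, N1-C3 and N8-C9. C3-C9 drops to a single bond, and N1-N2 likewise drops to a single bond. In the drawn ring three nitrogen atoms stand in a row, closed by two carbon atoms, and C3 then holds four different groups: N1, C9, the methyl group and the acetyl group. That much the drawing settles. Distances and energies it leaves open, and those have to come from the calculation.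

The terms need stating at the outset: unless something else is named, barriers are counted from the complex of the two partners and given in electronic energy, in the gas phase, at B3LYP-D3(BJ)/def2-SVP. For the bonds, charges are IAO charges and bond orders are Wiberg bond orders in the IAO basis.

Now the test itself, atom by atom. How far apart do N1 and C3 stand, and N8 and C9, close to the start of the stretch in which the bonds change? The point at 3% of the stretch of the path in which the bonds change has an electronic energy at B3LYP-D3(BJ)/def2-SVP in the gas phase of 8.5 kcal/mol above the complex of the two partners, with 2.55 Å for N1-C3 (bond order 0.05), 2.55 Å for N8-C9 (0.07).

Where on that stretch does the transition state lie? The transition state is reached at 44% of the stretch of the path in which the bonds change. And how high does that saddle point stand? The calculation gives a barrier of 18.1 kcal/mol at B3LYP-D3(BJ)/def2-SVP in the gas phase, in electronic energy, above the complex of the two partners. Right beside it stands a barrier of 22.2 kcal/mol at ωB97M-V/def2-TZVP//B3LYP-D3(BJ)/def2-SVP in the gas phase, in electronic energy, above the complex of the two partners.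

How much of their change in bond order have N1-C3 and N8-C9 made at that transition state? At the transition state the two forming bonds stand, on average, at 36% of their change in bond order; under 40% counts as early and over 60% as late, so it is early; the per cent of the stretch measures something else, the place on the way. The path has a single stage.

One check remains, on N1-C3 and N8-C9. What do these two bonds measure at the close of the stretch, and what energy goes with them? The point at 100% of the stretch of the path in which the bonds change has an electronic energy at B3LYP-D3(BJ)/def2-SVP in the gas phase of 13.1 kcal/mol below the complex of the two partners, with 1.60 Å for N1-C3 (bond order 0.86), 1.51 Å for N8-C9 (0.97). At 100% of that stretch the path is not yet at its end: the energy there lies 5.6 kcal/mol above the minimum at the product end of the path. The step as a whole comes to a reaction energy of -18.7 kcal/mol at B3LYP-D3(BJ)/def2-SVP in the gas phase, in electronic energy, between the minima at the two ends of the path.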